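The exam question: follow the step `C[C:9]#[N+:4][CH2-:8].C[C:7](C)=[N:2]CC#N>>C[C:9]1=[N:4][CH2:8][N:2](CC#N)[C:7]1(C)C` along its path from the reactant end to the product end, and say where the transition state lies and how high the barrier stands.

In `[CH2-:8][N+:4]#[C:9]C`, C9 carries a methyl group and is triply bonded to N4, which holds the formal positive charge. C8, on the other side of N4, is a methylene end with two hydrogens and the formal negative charge. In `C[C:7](C)=[N:2]CC#N`, C7 carries two methyl groups and no hydrogen and is double-bonded to N2. N2 carries a cyanomethyl group. A methylene carbon separates N2 from the cyano group, which is drawn alike on both sides. Two bonds form, C9-C7 and C8-N2, the C9-N4 triple bond drops to a double bond, and the C7-N2 double bond drops to a single bond. The step drawn here, read from left to right, is a 1,3-dipolar cycloaddition of a nitrile ylide to an imine.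

Three atoms of the ylide, C9, N4 and C8, enter the new ring, and two of the imine, C7 and N2. Going round the ring of the drawn product gives C9, N4, C8, N2 and C7, and then C9 again. The drawn product holds a five-membered ring. C9 keeps its methyl group, C7 its two methyl groups and N2 its cyanomethyl group.

Barriers are counted from the complex of the two partners; unless something else is named they are given in electronic energy, in the gas phase, at B3LYP-D3(BJ)/def2-SVP. The charges are IAO charges and the bond orders are of Wiberg's kind, in the IAO basis.

The atoms to watch are C9 with C7 and C8 with N2: at 26% of the stretch of the path in which the bonds change the electronic energy at B3LYP-D3(BJ)/def2-SVP in the gas phase is 8.1 kcal/mol above the complex of the two partners, with C9-C7 at 2.40 Å (bond order 0.16), C8-N2 at 2.75 Å (0.09).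

Where does the transition state lie? The transition state lies at 44% of the stretch of the path in which the bonds change.

How high does it stand? The calculation gives a barrier in electronic energy above the complex of the two partners at B3LYP-D3(BJ)/def2-SVP in the gas phase that comes to 9.9 kcal/mol, set beside a barrier in electronic energy above the complex of the two partners at ωB97M-V/def2-TZVP//B3LYP-D3(BJ)/def2-SVP in the gas phase that comes to 11.2 kcal/mol.

How far have the bond changes come at the transition state? Judged by how far the bond changes have come at the transition state, 27% on average (under 40% early, over 60% late), the transition state is early; the per cent of the stretch says where it lies on the way, which is another measure. Along the path the bonds change in one stage.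

The same two pairs of atoms, C9 with C7 and C8 with N2, are the ones to look at again: at 76% of the stretch of the path in which the bonds change the electronic energy at B3LYP-D3(BJ)/def2-SVP in the gas phase is 10.1 kcal/mol below the complex of the two partners, with C9-C7 at 1.75 Å (bond order 0.81), C8-N2 at 2.07 Å (0.66).

At 76% of that stretch the path is not yet at its end: the energy there lies 43.1 kcal/mol above the minimum at the product end of the path. The step has a -53.2 kcal/mol reaction energy in electronic energy between the minima at the two ends of the path at B3LYP-D3(BJ)/def2-SVP in the gas phase.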